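`C[C:1]1=[CH:7][C:2](=O)[CH:3]1O`

The bonds that change here all lie in one ring of four carbon atoms: C1, C7, C2 and C3. That is the whole carbon ring of the starting material `CC1=CC(=O)C1O`, written with labels as `C[C:1]1=[CH:7][C:2](=O)[CH:3]1O`. C1 carries the methyl group and is drawn with a double bond to C7. C2 is the carbonyl carbon. C3 carries the hydroxyl group and is joined by single bonds to its two ring neighbours, C1 and C2.

The product is the open chain `C/[C:1]([CH:7]=[C:2]=O)=[CH:3]\O`. Reading one drawing against the other gives the bookkeeping. C3-C2 breaks, and with that the ring is gone. C3-C1 rises to a double bond. C1-C7 drops to a single bond. C2-C7 rises to a double bond, so C2 ends up doubly bonded on one side to oxygen and on the other to C7. No atom leaves and none arrives; four ring bonds are reshuffled and the skeleton opens.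

Three questions are open for somebody who wants to make use of this ring opening. How does the breaking bond stretch along the way? Where on the path does the top of the climb lie? How high is that top?

Two conventions are needed for what comes next. On the bonds, by bond order is meant the Wiberg bond order in the IAO basis, by charge the IAO charge. On the energies, barriers are counted from the minimum at the reactant end of the path; unless something else is named they are given in electronic energy, in the gas phase, at B3LYP-D3(BJ)/def2-SVP.

Now walk the path from the ring toward the chain, and keep an eye on the one bond that has to go, the link between the hydroxyl-bearing carbon and the carbonyl carbon. At one station on the reactant side the calculation finds the following: 23% into the stretch of the path in which the bonds change, the electronic energy at B3LYP-D3(BJ)/def2-SVP in the gas phase stands at 11.6 kcal/mol above the minimum at the reactant end of the path; C3-C2 is 1.74 Å long (bond order 0.78).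

Where does the summit stand? According to the calculation, the transition state lies at 57% of the stretch of the path in which the bonds change. In terms of the bonds, judged by how far the bond changes have come, the transition state is central. Is there any resting place on the way, an intermediate with the ring opened only in part? The calculation says that the path runs in one stage.

How high is the summit? For the path itself the calculation gives a barrier of 21.7 kcal/mol in electronic energy above the minimum at the reactant end of the path at B3LYP-D3(BJ)/def2-SVP in the gas phase. With the energy taken again on the same geometries by a second method, it gives a barrier of 25.7 kcal/mol in electronic energy above the minimum at the reactant end of the path at ωB97M-V/def2-TZVP//B3LYP-D3(BJ)/def2-SVP in the gas phase.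

What remains is the far side of the summit, where the two carbon atoms that used to be ring neighbours stand apart as the ends of the chain. Look once again at their distance and at what is left of the bond between them: 98% into the stretch of the path in which the bonds change, the electronic energy at B3LYP-D3(BJ)/def2-SVP in the gas phase stands at 8.3 kcal/mol above the minimum at the reactant end of the path; C3-C2 is 2.50 Å long (bond order 0.09).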